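A: The forecaster's first thought concerned this step: `c1ccc(cc1)C[N:1](CC[C@@H](c1ccc2ccccc2c1)C)C.c1c(F)ccc(c1)[CH2:2][Br:9]>>C[C@@H](CC[N@+:1](C)(Cc1ccccc1)[CH2:2]c1ccc(F)cc1)c1ccc2ccccc2c1.[Br-:9]`. It reasoned that the lone pair on N1 would attack C2 from the back while bromide left.

B: As drawn, the step is an SN2 attack on an alkyl halide by a tertiary amine. What would that attack cost in energy?

A: The forecaster argued that two neutral partners would become a cation paired with an anion. It reasoned that this separation of charge would have to be paid for through electrostatics between the two.

B: What should bring the height down?

A: The benzylic carbon should lower the barrier, since the ring would conjugate with a nearly planar C2. The forecaster also expected bromide to be a good leaving group. The para fluorine was thought to have almost no net effect.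

B: And what should push the height up?

A: The benzyl group, the methyl group and the long chain were expected to press against the incoming carbon, and that should raise the barrier somewhat.

B: What would the saddle point look like?

A: The forecaster reasoned that the need for charge separation would stretch C2-Br9 well beyond its length in the reactant. N1-C2 should stay long beside its final bond, since benzylic stabilisation and the pressing groups would keep the partners apart.

B: Good. Now the calculation. What stands behind its numbers?

A: The energies and geometries rest on OrbMol v2 (a neural network potential). The measure is gas-phase free energy (Grimme's treatment of low modes, at 298 K and 1 atm), from the complex of the two partners, unless said otherwise.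

B: How high is the step?

A: For this displacement the calculation shows a barrier that comes to 28.7 kcal/mol. The blind forecast of 18.0 kcal/mol for the barrier was 10.7 kcal/mol too low. The path was traced from a single initial conformer.

B: Take the new bond next. How long is it at the transition state?

A: The computed structure shows N1-C2 at 2.02 Å at the saddle point. The guess of 2.10 Å for N1-C2 came out 0.08 Å too long. Next comes N1-C2 at 1.53 Å in the path's last minimum.

B: What do the bonding and the angle look like in that same structure?

A: GFN2-xTB provided charges and Wiberg bond orders. The two changing bonds appear as N1-C2 with a bond order of 0.34 at the saddle and C2-Br9 with a bond order of 0.46. The three reacting atoms form an angle N1-C2-Br9 of 160° at the saddle.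

B: That leaves the bond to bromine. What are its lengths?

A: The computed structures carry C2-Br9 at 1.96 Å at the start of the path and then C2-Br9 at 2.57 Å in the transition structure. The forecast of 2.55 Å for C2-Br9 ended up 0.02 Å too short. The potential stands in for ωB97M-V in def2-TZVPD.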